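`CC(=O)O[C:4]1=[CH:3]CCC1.C[C:5](=[O:2])[O:1][OH:8]`

Look at the two doubly bonded ring carbons before anything else. What sits on C4? An acetate oxygen, and C4 is also a member of a five-membered ring. And on C3? One hydrogen and a ring carbon. The partner is a peracid: O8 carries H8 and is bonded to O1, O1 stands on C5, and C5 carries a methyl group and the carbonyl oxygen O2.

Here is the step as drawn: `CC(=O)O[C:4]1=[CH:3]CCC1.C[C:5](=[O:2])[O:1][OH:8]>>CC(=O)O[C@:4]12CCC[C@H:3]1[O:8]2.C[C:5]([OH:2])=[O:1]`

As drawn, from left to right, this step is an epoxidation of an alkene by a peracid (the Prilezhaev reaction).

Which bonds have to change? C4-O8 and C3-O8 form, and a three-membered ring closes. O8-O1 breaks, O8-H8 breaks, and H8-O2 forms. C4-C3 drops to a single bond, O1-C5 rises to a double bond, and C5-O2 drops to a single bond.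

The saddle point of this step and the minima on both sides were optimised at B3LYP-D3(BJ)/def2-SVP. Every other level you meet here is a single point on those geometries. That leaves you two open questions. What does each change of level do to the barrier? And how high is the barrier at each level?

One convention comes before any energy: what follows is electronic energy at B3LYP-D3(BJ)/def2-SVP in the gas phase, with each barrier counted from the separated molecules, wherever nothing else is named.

Take the shifts now, and start with a change of basis set: with B3LYP-D3(BJ)/def2-SVP as the reference, B3LYP-D3(BJ)/6-31G(d)//B3LYP-D3(BJ)/def2-SVP moves the barrier, counted from the separated molecules, by no more than 0.9 kcal/mol, in electronic energy in the gas phase: the two values count as about the same. Try a second basis set: with B3LYP-D3(BJ)/def2-SVP as the reference, B3LYP-D3(BJ)/def2-TZVP//B3LYP-D3(BJ)/def2-SVP gives a barrier, counted from the separated molecules, that is 2.5 kcal/mol higher, in electronic energy in the gas phase. Now change the functional and the basis set at once: with B3LYP-D3(BJ)/def2-SVP as the reference, ωB97M-V/def2-TZVP//B3LYP-D3(BJ)/def2-SVP gives a barrier, counted from the separated molecules, that is 12.2 kcal/mol higher, in electronic energy in the gas phase. Keep that basis set and swap the functional once again: with B3LYP-D3(BJ)/def2-SVP as the reference, ωB97X-D/def2-TZVP//B3LYP-D3(BJ)/def2-SVP gives a barrier, counted from the separated molecules, that is 12.8 kcal/mol higher, in electronic energy in the gas phase.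

So what are the barriers themselves, level by level? With the saddle point and the minima on both sides kept as optimised at B3LYP-D3(BJ)/def2-SVP, the barrier in electronic energy above the separated molecules in the gas phase comes to 5.4 kcal/mol at B3LYP-D3(BJ)/def2-SVP, 4.5 kcal/mol at B3LYP-D3(BJ)/6-31G(d), 7.9 kcal/mol at B3LYP-D3(BJ)/def2-TZVP, 17.6 kcal/mol at ωB97M-V/def2-TZVP and 18.2 kcal/mol at ωB97X-D/def2-TZVP.

And what about the two ends of the path? Start from the geometry's own level, with a reaction energy of -53.4 kcal/mol at B3LYP-D3(BJ)/def2-SVP in the gas phase, in electronic energy, between the separate, relaxed molecules of the two sides. Next in the same order of levels stands a reaction energy of -51.6 kcal/mol at B3LYP-D3(BJ)/6-31G(d)//B3LYP-D3(BJ)/def2-SVP in the gas phase, in electronic energy, between the separate, relaxed molecules of the two sides. After it you find a reaction energy of -50.8 kcal/mol at B3LYP-D3(BJ)/def2-TZVP//B3LYP-D3(BJ)/def2-SVP in the gas phase, in electronic energy, between the separate, relaxed molecules of the two sides. The remaining two entries are a reaction energy of -56.7 kcal/mol at ωB97M-V/def2-TZVP//B3LYP-D3(BJ)/def2-SVP in the gas phase, in electronic energy, between the separate, relaxed molecules of the two sides and a reaction energy of -56.7 kcal/mol at ωB97X-D/def2-TZVP//B3LYP-D3(BJ)/def2-SVP in the gas phase, in electronic energy, between the separate, relaxed molecules of the two sides.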